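The structure is `Cn1nc(-c2ccc(C(N)=O)cc2)s/c1=[N:2]\[C@@H:6]1[CH2:1][CH2:5][CH2:4][CH2:7][C@@H:3]1[OH:8]`. Starting from the primary amide at one end, the path enters a benzene ring and leaves it at the opposite ring carbon. It then reaches a thiadiazole ring with a methyl group on one nitrogen. The ring carbon between sulfur and that nitrogen carries a double bond to N2, and N2 is bonded to C6 of a cyclohexane ring. From C6 the ring runs through C1, C5, C4, C7 and C3 and back to C6, and C3 carries the hydroxyl oxygen O8. These six ring carbons are the moving part.

The motion is a cyclohexane ring moving out of its chair. In the chair, N2 on C6 is equatorial and O8 on C3 is axial. The source of both geometries and energies is OrbMol v2 (a neural network potential).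

The forecaster took the parent ring as the baseline: leaving a chair meant passing a half-chair-like crest with several eclipsed bonds and arriving at a twist-boat that kept some torsional strain. It then noted that N2 and O8 were cis on adjacent carbons and gauche in the starting chair, which let the hydroxyl hydrogen donate to the basic imine nitrogen and stabilise the start despite a poor angle. Flattening at the crest was judged either to squeeze the N2-C6-C3-O8 torsion or to open it and weaken that contact, and either way to add a little to the barrier. Axial O8 lost its mild transannular crowding on leaving the chair, which offset part of this gain, the hydroxyl being small. The large thiadiazole imine group, held away from the ring by its planar nitrogen and free to rotate, was taken to stay pseudo-equatorial and add little. In the twist-boat both substituents were thought to find tolerable positions, with the hydroxyl rotating to keep some contact with N2. The forecaster therefore settled on values near those of the parent ring, raised a little at the crest and in the product.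

The potential imitates ωB97M-V with def2-TZVPD. From the chair the ring moves to a twist-boat. In the chair the ring's puckering amplitude is 0.57 Å, at the saddle point 0.59 Å, in the twist-boat 0.79 Å. Gas-phase electronic energy is meant, measured from the starting minimum. The path begins with a climb of 10.9 kcal/mol to the saddle point. The barrier belongs to a single initial conformer. On the barrier the forecaster gave 10.8 kcal/mol, which is 0.1 kcal/mol too low. Counted from the start, the final form is 5.8 kcal/mol higher. The guess of 5.6 kcal/mol for end minus start ended up 0.2 kcal/mol too low. From there the molecule faces a barrier of 5.1 kcal/mol for the way back. Whether this chair is the lower of the two was not computed. The opposite chair lies beyond this step and was left out.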